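The nitrile oxide `CC(C)[C:4]#[N+:3][O-:6]` carries an isopropyl group on its carbon end, C4. C4 is triple-bonded to N3, which bears the formal positive charge, and O6 at the other end bears the formal negative charge and carries no group at all. The alkyne `CC[C:8]#[C:5]C` has one alkyl group on each triple-bonded carbon: a methyl group on C5 and an ethyl group on C8. C4 and O6 must each find a partner among C5 and C8, so two orientations exist.

Path 2 is drawn as `CC(C)[C:4]#[N+:3][O-:6].CC[C:8]#[C:5]C>>CC[c:8]1[c:4](C(C)C)[n:3][o:6][c:5]1C`, where C4-C8 and O6-C5 form. The isopropyl-bearing carbon meets the ethyl-bearing carbon here, and the oxygen meets the methyl-bearing carbon. Path 1 is drawn as `CC(C)[C:4]#[N+:3][O-:6].CC[C:8]#[C:5]C>>CC[c:8]1[o:6][n:3][c:4](C(C)C)[c:5]1C`, where C4-C5 and O6-C8 form. The isopropyl-bearing carbon now meets the methyl-bearing carbon, and the oxygen meets the ethyl-bearing carbon. The products `CCc1c(C(C)C)noc1C` and `CCc1onc(C(C)C)c1C` share a five-membered ring of one oxygen, one nitrogen and three carbons. In the first the methyl group stands on the ring carbon bonded to oxygen, and in the second the ethyl group stands there.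

The forecaster reasoned that methyl and ethyl would polarise the triple bond almost equally. It thought that neither end of the nitrile oxide would find a clearly preferred partner on electronic grounds. The forecaster judged that the carbon end would be the encumbered one, with the oxygen end carrying nothing. The forecaster expected that the bond to C4 would be the more developed one, and that the alkyne carbon paired with C4 would feel the isopropyl group. An ethyl group was thought to be marginally larger than a methyl group. The forecaster expected that path 1 would be slightly the more comfortable arrangement, and that the two barriers would count as effectively the same.

The setting, unless another is named: electronic energy, ωB97M-V/def2-TZVP//B3LYP-D3(BJ)/def2-SVP, the gas phase, with a barrier measured from the separated molecules. On the two barriers: the blind forecast that the two barriers would come out about the same holds: the barrier in electronic energy above the separated molecules at ωB97M-V/def2-TZVP//B3LYP-D3(BJ)/def2-SVP in the gas phase on path 2, 16.4 kcal/mol, and that on path 1, 16.9 kcal/mol, are about the same.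

At both transition states the reacting atoms form a ring of five atoms. Bond orders are Wiberg bond orders in the IAO basis, at B3LYP-D3(BJ)/def2-SVP. The optimised saddle point on path 2 has lengths of 2.24 Å for C4-C8 and 2.35 Å for O6-C5 at the transition state of path 2. In terms of bond order, C4-C8 stands at 22% of its change in bond order, and O6-C5 stands at 16% of its change in bond order. Turning to path 1, the saddle point shows lengths of 2.25 Å for C4-C5 and 2.33 Å for O6-C8 at the transition state of path 1. On the same measure, C4-C5 stands at 21% of its change in bond order, and O6-C8 stands at 17% of its change in bond order. C4-C5 and O6-C8 are about equally far along at the transition state of path 1.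

How far along the reaction do these two structures stand? The transition state is early in both paths.

Placed side by side, the barrier in electronic energy above the separated molecules at ωB97M-V/def2-TZVP//B3LYP-D3(BJ)/def2-SVP in the gas phase of path 1 and that of path 2 lie 0.5 kcal/mol apart, which counts as about the same. Path 2 and path 1 lie too close to name a winner.

The two products mark the end of each path, and for them the reaction energy in electronic energy between the separate, relaxed molecules of the two sides at ωB97M-V/def2-TZVP//B3LYP-D3(BJ)/def2-SVP in the gas phase on path 2, -82.6 kcal/mol, and that on path 1, -82.6 kcal/mol, are about the same. For comparison, the barrier in electronic energy above the separated molecules at B3LYP-D3(BJ)/def2-SVP in the gas phase on path 2, 12.1 kcal/mol, and that on path 1, 12.6 kcal/mol, are about the same.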